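`C[CH:2]=[CH2:5].C[NH:1][N:3]=[C:8]=N`

I start with the ring. Six atoms carry everything that changes: C2, C5, H1, N1, N3 and C8. I go round it once. C2 and C5 are the two alkene carbons of `C[CH:2]=[CH2:5]`. H1 sits on N1 in `C[NH:1][N:3]=[C:8]=N`. N1 is bonded to N3, and N3 is doubly bonded to C8, the central carbon that also holds a second, terminal nitrogen outside the ring. The ring is closed by two contacts between the partners, one at each end of the alkene.

Now the bookkeeping. I compare the reactants with `[H]/N=[C:8](\[N:3]=[N:1]\C)[CH:2](C)[CH3:5]`. C2-C8 forms. C5-H1 forms. N1-H1 breaks. That settles the hydrogen: it leaves nitrogen and ends on the terminal alkene carbon, which becomes a methyl group. Then the bonds that stay but change order. C2-C5 drops to a single bond. C8-N3 drops to a single bond. N3-N1 rises to a double bond. The methyl group on N1, the methyl group on C2 and the outer nitrogen on C8 keep their bonds as drawn. C2 is the substituted carbon of the alkene, and it is the one that takes the new carbon-carbon bond.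

My questions are these. How high is the barrier? Where on the path does the transition state lie? Does the carbon-carbon bond change alongside the hydrogen transfer, or does one of them go first? And where does the energy stand once the bonds are done?

I need conventions, then I walk. On energies: unless something else is named, an energy here is an electronic energy at B3LYP-D3(BJ)/def2-SVP in the gas phase, and a barrier is counted from the complex of the two partners. On bonds: bond orders are Wiberg bond orders in the IAO basis.

The height comes out of the calculation as a 27.4 kcal/mol barrier in electronic energy above the complex of the two partners at B3LYP-D3(BJ)/def2-SVP in the gas phase. On the same geometries, a second treatment of the energy yields a 33.6 kcal/mol barrier in electronic energy above the complex of the two partners at ωB97M-V/def2-TZVP//B3LYP-D3(BJ)/def2-SVP in the gas phase.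

As for the place of the saddle point, the transition state comes at 43% of the stretch of the path in which the bonds change.

Now I stop in the middle of the stretch. I want three things there: the distance between the two carbons, the grip of N1 on H1, and the gap from H1 to C5. The computed path answers: 50% into the stretch of the path in which the bonds change, the electronic energy at B3LYP-D3(BJ)/def2-SVP in the gas phase stands at 26.8 kcal/mol above the complex of the two partners; C5-H1 is 1.68 Å long (bond order 0.20), C2-C8 is 1.76 Å long (0.65), N1-H1 is 1.10 Å long (0.70).

That leads to the sequence question, and I take the hydrogen's old bond as the one to set against the carbon-carbon bond. Here along the path N1-H1 lags behind C2-C8. I note where each crosses its midpoint: C2-C8 is half changed at 40% of the stretch of the path in which the bonds change, and N1-H1 is half changed at 63% of that stretch.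

What remains is the product end. I look at the same three bonds again, with H1 now on carbon, and at the energy relative to where I began. At the end of the walk, 100% into the stretch of the path in which the bonds change, the electronic energy at B3LYP-D3(BJ)/def2-SVP in the gas phase stands at 5.2 kcal/mol below the complex of the two partners; C5-H1 is 1.10 Å long (bond order 0.90), C2-C8 is 1.54 Å long (0.94), N1-H1 is 1.89 Å long (0.06).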